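`FC(F)(F)O[C:7]1=[C:2](Cl)[C:3](=[O:1])[C:10](=[O:9])[O:6]1>>[O+:9]#[C-:10].FC(F)(F)O[C:7](=[O:6])[C:2](Cl)=[C:3]=[O:1]`

`Fc1ccc([C:7]2=[C:2](Cl)[C:3](=[O:1])[C:10](=[O:9])[O:6]2)cc1>>[O+:9]#[C-:10].Fc1ccc([C:7](=[O:6])[C:2](Cl)=[C:3]=[O:1])cc1`

The pair shown is made of two reactions of a single class: from left to right as drawn, a loss of carbon monoxide from a furan-2,3-dione to an alpha-oxoketene each time.

The single change between the two structures is the group on C7: a trifluoromethoxy group in the trifluoromethoxy member, a 4-fluorophenyl group in the 4-fluorophenyl member. On the left-hand side of each reaction stands one molecule, a five-membered ring of C7, C2, C3, C10 and O6, with chlorine on C2 and the carbonyl oxygens O1 on C3 and O9 on C10. On the right-hand side stand two molecules: carbon monoxide, made of C10 and O9, and an open-chain alpha-oxoketene, in which O6 stands on C7 as a carbonyl oxygen and C3 and O1 end the chain. The bonds concerned are the same in both members. O6-C10 and C10-C3 break, so the ring is gone. O6-C7 rises to a double bond, C3-C2 rises to a double bond, C2-C7 drops to a single bond, and C10-O9 becomes the triple bond of carbon monoxide. The varied group sits on C7 on both sides, bound through its oxygen in the trifluoromethoxy member and through a ring carbon in the 4-fluorophenyl member. C7 is itself an atom whose bonds change, as an end of O6-C7 and of C2-C7. C7 and O6 lie between the group and C10; C7 and C2 lie between the group and C3.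

The reaction energies compared are electronic ones, from the single level B3LYP-D3(BJ)/def2-SVP; a reaction energy is, for both members, the difference between the separate, relaxed molecules of the two sides, left-hand side subtracted from right-hand side; two reaction energies within 1.0 kcal/mol of each other are too close to call; otherwise the more negative one is named as the lower; reactants and products keep their gas-phase structures, and the solvent model is applied to these in a single-point calculation.

For the reaction energy in the gas phase the calculation returns 9.8 kcal/mol for the trifluoromethoxy member and 29.0 kcal/mol for the 4-fluorophenyl member; the difference comes to 19.2 kcal/mol, and the lower value belongs to the trifluoromethoxy member.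

The trifluoromethoxy member has a reaction energy of 10.5 kcal/mol in a conductor-like polarizable continuum model of toluene, the 4-fluorophenyl member one of 30.2 kcal/mol: the trifluoromethoxy member is lower in reaction energy by 19.7 kcal/mol.

The 4-fluorophenyl member's reaction energy less the trifluoromethoxy member's equals the energy of an exchange on paper, in which the 4-fluorophenyl member's reaction runs forwards and the trifluoromethoxy member's backwards.

The trifluoromethoxy member's reaction energy shifts by +0.7 kcal/mol between the gas phase and the conductor-like model of toluene; the 4-fluorophenyl member's shifts by +1.2 kcal/mol; the difference between the two changes by 0.5 kcal/mol, from +19.2 kcal/mol to +19.7 kcal/mol.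

Within the class (341 counted pairs from 235 reactions), the median shift of a reaction energy is 0.9 kcal/mol in size, the median change of a difference 0.2 kcal/mol; eight in ten differences change by 0.5 kcal/mol or less; for the 196 pairs that can be ranked in the gas phase, the ranking in the conductor-like model of toluene is the same in 190, reversed in none and too close to call in 6; that count includes this pair.

On a further pair from this class, the difference in the gas phase is kept as the estimate in the conductor-like model of toluene, with 0.5 kcal/mol either way covering eight cases out of ten; the lower member stays the lower in 190 of 196 pairs that can be ranked; single reaction energies are shifted at least twice as much, 0.9 kcal/mol against 0.2 kcal/mol in the median; what is measured is the change of medium, not the error of the continuum model.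

The rule, applied to this pair, misses by 0.5 kcal/mol, within the 0.5 kcal/mol allowed; and the trifluoromethoxy member keeps the lower reaction energy from the gas phase to the conductor-like model of toluene.

How often such an estimate holds was counted on some computed cases of the class; for further cases it may hold less often.

The gas-phase reaction energies are better taken from ωB97M-V/def2-TZVP, which on the same geometries gives +3.4 kcal/mol for the trifluoromethoxy member and +20.5 kcal/mol for the 4-fluorophenyl member.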